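`C[C:9]1=[CH:6][CH:4]=[CH:3]C1.O=C[C:1](Br)=[CH2:7]`

Both dienes are five-membered rings, and the group that varies stands on C9, one of the two diene termini: methyl in `C[C:9]1=[CH:6][CH:4]=[CH:3]C1`, methoxy in `CO[C:9]1=[CH:6][CH:4]=[CH:3]C1`. The other partner is the same in both reactions, `[CH2:7]=[C:1](Br)C=O`. C9 is itself a reacting atom: the new bond C9-C7 forms there, to the methylene end of that partner. The second new bond, C3-C1, joins the unsubstituted terminus C3 to C1, the carbon that carries the bromine and the aldehyde group. Within the ring, C6-C4 rises to a double bond, while C9-C6 and C4-C3 drop to single bonds, and C7-C1 drops to a single bond as well. For the methyl member the whole change reads `C[C:9]1=[CH:6][CH:4]=[CH:3]C1.O=C[C:1](Br)=[CH2:7]>>C[C@:9]12C[C@H:3]([CH:4]=[CH:6]1)[C@:1](Br)(C=O)[CH2:7]2`.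

From the structures the forecaster reasoned that the methyl group should raise the filled frontier orbital of the diene only slightly. The forecaster expected the oxygen lone pair of the methoxy group to lift that orbital further and to narrow the gap to the empty orbital of the aldehyde partner. The forecaster reasoned that both new bonds would draw on that same orbital. It concluded that the methoxy member should have the lower barrier, by a gap set mainly by the stronger lone-pair donation.

What follows is electronic energy at ωB97M-V/def2-TZVP on geometries from B3LYP-D3(BJ)/def2-SVP in the gas phase wherever nothing else is named, with each barrier counted from the separated molecules. The blind forecast that the methoxy member would have the lower barrier does not hold: the barrier in electronic energy above the separated molecules at ωB97M-V/def2-TZVP//B3LYP-D3(BJ)/def2-SVP in the gas phase for the methyl member, 10.9 kcal/mol, is lower than that for the methoxy member, 12.5 kcal/mol. As to the size of the separation, the blind forecast of 2.5 kcal/mol for the gap by which the methoxy member would lie below the other, both barriers taken in electronic energy above the separated molecules at ωB97M-V/def2-TZVP//B3LYP-D3(BJ)/def2-SVP in the gas phase, came out 4.1 kcal/mol too large. Side by side, the barrier in electronic energy above the separated molecules at ωB97M-V/def2-TZVP//B3LYP-D3(BJ)/def2-SVP in the gas phase of the methoxy member lies 1.6 kcal/mol above that of the methyl member.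

The bond to ask about next is C9-C7, made at the atom that carries the group, and beside it C3-C1. Both transition states are endo, with the aldehyde carbonyl group s-cis to the reacting double bond C7-C1, and with the reacting atoms in a ring of six atoms. Bond orders are Wiberg bond orders in the IAO basis, at B3LYP-D3(BJ)/def2-SVP. At the transition state of the methyl member, C3-C1 is less advanced than C9-C7, and C9-C7 is further along than C3-C1 at the transition state of the methoxy member. The two members are about the same in the mean share of their change in bond order that the two forming bonds have made, the share of its change in bond order that C9-C7 has made and the share of its change in bond order that C3-C1 has made, all at the transition state. As for the position on the path, the transition state is early in both members. On how evenly the two new bonds are made, the synchronicity at the transition state of the methyl member, 0.59, is smaller than that at the transition state of the methoxy member, 0.68. Turning to the products, the reaction energy in electronic energy between the separate, relaxed molecules of the two sides at ωB97M-V/def2-TZVP//B3LYP-D3(BJ)/def2-SVP in the gas phase for the methoxy member, -28.7 kcal/mol, is higher than that for the methyl member, -31.8 kcal/mol. Finally, at the level used for the geometries, the barrier in electronic energy above the separated molecules at B3LYP-D3(BJ)/def2-SVP in the gas phase for the methyl member, 4.8 kcal/mol, is lower than that for the methoxy member, 6.6 kcal/mol.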